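`O/[CH:3]=[C:9](\O)[CH:7]=[O:1]`

One bond has to be made in this step: C3-O1 forms. No bond is broken outright. In the drawn structures C9-C3 drops to a single bond, C9-C7 rises to a double bond, and C7-O1 drops to a single bond. The starting compound `O/[CH:3]=[C:9](\O)[CH:7]=[O:1]` is an open chain in which the aldehyde oxygen O1 sits on C7, C7 is joined to C9, and C9 is joined to C3. C3 and C9 each carry a hydroxyl group. Joining O1 to C3 therefore closes the chain, and the product `O[CH:3]1[O:1][CH:7]=[C:9]1O` is a ring of four atoms as drawn, with both hydroxyl groups still in place. At the saddle point the reacting atoms O1, C7, C9 and C3 likewise form a ring of four atoms.

The saddle point and the minima on either side of it were optimised at B3LYP-D3(BJ)/def2-SVP; each of the other levels discussed below enters as a single point on those geometries. Two questions are then open for this case. How high is the barrier to closing C3-O1? And by how much does that number differ once another level is applied to the same set of geometries?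

The convention comes before any energy: barriers are counted from the minimum at the reactant end of the path; unless something else is named they are given in electronic energy, in the gas phase, at B3LYP-D3(BJ)/def2-SVP.

The shifts are taken up ahead of the barriers. As for the dispersion term, at B3LYP-D3(BJ)/def2-SVP, in electronic energy, the D3(BJ) dispersion term moves the barrier, counted from the minimum at the reactant end of the path, by 0.1 kcal/mol, which counts as about the same. For the second level in the series, going from B3LYP-D3(BJ)/def2-SVP to M06-2X/def2-TZVP//B3LYP-D3(BJ)/def2-SVP, in electronic energy in the gas phase, moves the barrier, counted from the minimum at the reactant end of the path, by 0.1 kcal/mol, which counts as about the same. For the third, going from B3LYP-D3(BJ)/def2-SVP to ωB97M-V/def2-TZVP//B3LYP-D3(BJ)/def2-SVP, in electronic energy in the gas phase, lowers the barrier, counted from the minimum at the reactant end of the path, by 2.0 kcal/mol.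

The barriers themselves can now be set out in that order of levels: on the geometries optimised at B3LYP-D3(BJ)/def2-SVP, the saddle point's and those of the minima on both sides, the barrier in electronic energy above the minimum at the reactant end of the path in the gas phase comes to 44.4 kcal/mol at B3LYP-D3(BJ)/def2-SVP, 44.3 kcal/mol at B3LYP/def2-SVP, 44.5 kcal/mol at M06-2X/def2-TZVP and 42.4 kcal/mol at ωB97M-V/def2-TZVP.

What remains is the energy of the closed product relative to the open chain. The geometry's own level yields a reaction energy of 30.1 kcal/mol in electronic energy between the minima at the two ends of the path at B3LYP-D3(BJ)/def2-SVP in the gas phase. Leaving out the dispersion term yields a reaction energy of 29.8 kcal/mol in electronic energy between the minima at the two ends of the path at B3LYP/def2-SVP//B3LYP-D3(BJ)/def2-SVP in the gas phase. The next single point returns a reaction energy of 24.3 kcal/mol in electronic energy between the minima at the two ends of the path at M06-2X/def2-TZVP//B3LYP-D3(BJ)/def2-SVP in the gas phase. The final level of the series has a reaction energy of 24.6 kcal/mol in electronic energy between the minima at the two ends of the path at ωB97M-V/def2-TZVP//B3LYP-D3(BJ)/def2-SVP in the gas phase.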